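In this case the forecaster could see the structures, the bonds that change, the level and the medium. It could see no energy, no length at the saddle point and no bond order from the calculation. The step as drawn is `FC(F)/[C:2](=[CH:1]\CCCC[CH:6]=[CH2:9])[CH:3]=[CH2:7]>>FC(F)[C:2]1=[CH:3][CH2:7][CH2:9][C@@H:6]2CCCC[C@@H:1]21`. The step drawn here, read from left to right, is an intramolecular Diels-Alder reaction.

The open chain carries a double bond between C1 and C2 next to one between C3 and C7. C2 bears the difluoromethyl group. A chain of four methylene groups links C1 to C6, and C6 is double-bonded to the methylene end C9. Two bonds form, C1-C6 and C7-C9. C2-C3 rises to a double bond, while C1-C2, C3-C7 and C6-C9 each drop to a single bond. The product has two six-membered rings that share one bond, and the difluoromethyl group stays on C2.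

The forecaster began with the barrier and judged the terminal alkene unactivated. It thought the difluoromethyl group a weak inductive withdrawer on an internal diene carbon that should not lower the barrier much. The forecaster reasoned that the tether would bring the reacting ends together, and it expected the barrier to be somewhat reduced on that account. The forecaster then turned to the two forming bonds. It expected C1-C6 to be the shorter one, since that bond would join the two more substituted carbons and would be held close by the ring being formed. It expected C7-C9 to be the longer one, because two methylene ends should have more freedom. The forecaster reasoned that both distances would lie short of non-bonded contact yet stay well beyond a formed single bond, and it pictured the diene as only partly flattened. It concluded that the transition state should be central.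

How high is the climb to this saddle point? The setting, unless another is named: electronic energy with zero-point energy, ωB97M-V/def2-TZVP//B3LYP-D3(BJ)/def2-SVP, the gas phase, with a barrier measured from the minimum at the reactant end of the path. Two checks on the medium come first. At B3LYP-D3(BJ)/def2-SVP, in electronic energy, the SMD (solvation model based on density) continuum model of acetonitrile in place of the gas phase moves the barrier, counted from the reactant at its lowest located minimum, by 0.8 kcal/mol: the two values count as about the same. At B3LYP-D3(BJ)/def2-SVP, in electronic energy, the SMD (solvation model based on density) continuum model of toluene in place of the gas phase moves the barrier, counted from the reactant at its lowest located minimum, by 0.4 kcal/mol: the two values count as about the same. Then comes the barrier itself. With the saddle point and the minima on both sides kept as optimised at B3LYP-D3(BJ)/def2-SVP, the barrier in electronic energy with zero-point energy above the minimum at the reactant end of the path in the gas phase comes to 14.8 kcal/mol at B3LYP-D3(BJ)/def2-SVP, 17.9 kcal/mol at B3LYP-D3(BJ)/def2-TZVP, 17.2 kcal/mol at M06-2X/6-31G(d), 12.9 kcal/mol at PBE0-D3(BJ)/def2-SVP and 20.9 kcal/mol at ωB97M-V/def2-TZVP. The blind forecast of 26.0 kcal/mol for the barrier in electronic energy with zero-point energy above the minimum at the reactant end of the path at ωB97M-V/def2-TZVP//B3LYP-D3(BJ)/def2-SVP in the gas phase turned out 5.1 kcal/mol too high. For the whole step the calculation gives a reaction energy of -39.2 kcal/mol at ωB97M-V/def2-TZVP//B3LYP-D3(BJ)/def2-SVP in the gas phase, in electronic energy with zero-point energy, between the minima at the two ends of the path.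

The geometry of the saddle point is the next question. Its ring fusion is cis. The optimised structure has C1-C6 at 2.32 Å at the transition state. The forecast of 2.15 Å for C1-C6 turned out 0.17 Å too short. The other new bond appears with C7-C9 at 2.24 Å. The forecast of 2.35 Å for C7-C9 turned out 0.11 Å too long, which counts as a hit. C1-C6 at the transition state, 2.32 Å, is longer than C7-C9, 2.24 Å. The forecast that C1-C6 would be the shorter of the two does not hold. In the finished rings the computed structure has C1-C6 at 1.56 Å at the product end of the path and C7-C9 at 1.54 Å.

Distances are one measure of the saddle point, and electron counts are another. By bond order is meant the Wiberg bond order in the IAO basis, by charge the IAO charge, at B3LYP-D3(BJ)/def2-SVP. The bond order of C1-C6 at the transition state, 0.31, and that of C7-C9, 0.35, are about the same. Along the old conjugated chain the calculation shows a bond order of 1.31 for C2-C3 at the transition state, a bond order of 1.48 for C1-C2 and a bond order of 1.54 for C3-C7. The old alkene bond stands at a bond order of 1.56 for C6-C9.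

The charges on the four bonding carbons come next. The first of them shows a charge of -0.10 e on C1 at the reactant end of the path beside a charge of -0.11 e on C1 at the transition state. Its partner across the forming ring junction shows a charge of -0.11 e on C6 at the reactant end of the path beside a charge of -0.13 e on C6 at the transition state. At the other new bond the computed values are a charge of -0.28 e on C7 at the reactant end of the path beside a charge of -0.25 e on C7 at the transition state. The methylene end of the alkene has a charge of -0.30 e on C9 at the reactant end of the path beside a charge of -0.27 e on C9 at the transition state.

How far have the new bonds come at the saddle point? The path has a single stage, with a synchronicity of 0.95 at the transition state. At the transition state, C7-C9 and C1-C6 are about equally far along. C1-C6 has covered 32% of the way to its product bond order at the transition state, and C7-C9 has covered 35% of the way to its product bond order. On average the two forming bonds stand at 33% of their change in bond order. The blind forecast that the transition state would be central does not hold: the transition state is early.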